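Take this step and read it with me: `C[SiH:8](C)[O:9]/[CH:1]=[CH:7]\[CH:6]=[N:2]\c1ccccc1F>>C[SiH:8](C)[N:2](c1ccccc1F)/[CH:6]=[CH:7]\[CH:1]=[O:9]`. What sits on the reacting atoms? Si8 carries two methyl groups and a hydrogen, and its fourth bond goes to O9. O9 stands on C1, a carbon that bears one hydrogen and a double bond to C7. At the far end of the chain you find N2, an imine nitrogen joined to C6 by a double bond. Its other substituent is a phenyl ring with a fluorine on the ring carbon next to the one bound to N2. C7 and C6 each bear one hydrogen and are joined by a single bond, so O9, C1, C7, C6 and N2 make a chain of five atoms with a heteroatom at each end. As drawn, from left to right, this step is a 1,5-shift of a silyl group from oxygen to nitrogen. Which bonds change at silicon? N2-Si8 forms and O9-Si8 breaks. And along the chain? C1-O9 rises to a double bond, C7-C1 drops to a single bond, C6-C7 rises to a double bond and N2-C6 drops to a single bond. What do you find in the product, `C[SiH:8](C)[N:2](/[CH:6]=[CH:7]\[CH:1]=[O:9])c1ccccc1F`? N2 now bears silicon, C6 and the fluorinated ring, all through single bonds, and C1 is now an aldehyde carbon. Electronic energies in the gas phase, barriers from the reactant at its lowest located minimum; both levels on geometries from B3LYP-D3(BJ)/def2-SVP. From B3LYP-D3(BJ)/def2-SVP to B3LYP-D3(BJ)/def2-TZVP this step's barrier goes from 6.9 kcal/mol to 8.1 kcal/mol: by +1.2 kcal/mol. Among the 38 steps of its class computed alike the median move is +1.2 kcal/mol; between +0.8 kcal/mol and +2.8 kcal/mol lie eight of ten: this step lies inside that span. A median move of +1.2 kcal/mol is less than the scatter around it: the allowance counts for more than the median; the class's median added to the barrier at B3LYP-D3(BJ)/def2-SVP estimates the barrier at B3LYP-D3(BJ)/def2-TZVP for a next step computed alike, 1.6 kcal/mol being the allowance: eight of ten or more of the steps counted came within the allowance. If nothing is added, this step's barrier at B3LYP-D3(BJ)/def2-SVP is 1.2 kcal/mol off the one at B3LYP-D3(BJ)/def2-TZVP; once the median is added the distance is 0.0 kcal/mol (the sum: 8.1 kcal/mol): within the allowance. This step belongs to the 38 steps counted.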